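The reaction is `O=C(C)n1c2c(cc(cc2)OC)c(c1)C(=O)N(C[CH:7]=[CH2:8])c1cc(-c2cnn(c2)C)cc([c:1]1)C(OC(C)(C)C)=O>>n1n(C)cc(-c2cc([c:1]3c(c2)N(C(c2cn(c4c2cc(cc4)OC)C(=O)C)=O)C[CH:7][CH2:8]3)C(=O)OC(C)(C)C)c1`. C1 is a carbon of the benzene ring and carries the unpaired electron. One ring neighbour of C1 bears the tert-butyl ester group, and the other bears the amide nitrogen, while the ring carbon para to C1 bears the methylpyrazolyl group. The amide nitrogen also carries an acetylated methoxyindole carbonyl group and the allyl chain. In that chain, a methylene group links the nitrogen to C7, which bears one hydrogen and is double-bonded to the terminal methylene carbon C8. The step is an attack of an aryl radical on an allyl group that closes a six-membered ring. C8-C1 forms and C8-C7 falls to a single bond, and in the product the unpaired electron sits on C7. Three questions arise from these drawings. How far apart are C8 and C1 in the transition structure? How much has the double bond stretched there? What is the barrier, and where does the step finish?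

For the double bond, the computation finds a C8-C7 length of 1.32 Å at the start of the path. The saddle point shows a C8-C1 separation of 2.40 Å at the transition state, beside C8-C7 at 1.34 Å at the saddle point. The new ring in the product has C8-C1 measuring 1.51 Å at the path's product end, beside C8-C7 at 1.49 Å at the path's end. The energies below use the setting: gas-phase electronic energy, with barriers counted from the starting minimum. The origin of both energies and geometries is a neural network potential named OrbMol v2. The ring closure has a barrier that comes to 2.3 kcal/mol. The step comes with a -40.1 kcal/mol reaction energy between the minima at either end. The path was traced from one initial conformer. The potential imitates ωB97M-V/def2-TZVPD.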